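`C[C:3](=[O:5])[N:2](c1ccc([N+](=O)[O-])cc1)[SiH3:9]`

Three groups sit on N2 in the reactant: the silyl group at Si9, a phenyl ring with a nitro group opposite the nitrogen, and C3, which also bears a methyl group and the double-bonded O5. The reaction as drawn is `C[C:3](=[O:5])[N:2](c1ccc([N+](=O)[O-])cc1)[SiH3:9]>>C/[C:3]([O:5][SiH3:9])=[N:2]\c1ccc([N+](=O)[O-])cc1`. In the product, Si9 sits on O5 and a double bond joins N2 to C3.

As drawn, from left to right, this step is a 1,3-shift of a silyl group from nitrogen to oxygen.

The Si9-O5 bond forms and the Si9-N2 bond breaks, while N2-C3 rises to a double bond and C3-O5 drops to a single bond. The forecaster pictured silicon bound to both N2 and O5 at the saddle point. Silicon was thought to tolerate such bridging well. The forecaster reasoned that the tight ring would cost energy. It thought that lost amide delocalization would add to that cost. The forecaster argued that a silicon-nitrogen bond partly broken ahead of the new bond would be a further expense. For the energy of the step, the forecaster reasoned that a stronger silicon-oxygen bond should favor the product. It argued that the lost amide delocalization would work against this. The forecaster thought that the nitro group should stabilize the product by drawing density from the imine nitrogen. The forecaster concluded that the shift would run downhill.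

The level is ωB97M-V/def2-TZVP//B3LYP-D3(BJ)/def2-SVP in the gas phase and the energies are given in electronic energy, unless something else is named; a barrier is counted from the reactant at its lowest located minimum.

The calculation gives the step a 10.1 kcal/mol barrier in electronic energy above the reactant at its lowest located minimum at ωB97M-V/def2-TZVP//B3LYP-D3(BJ)/def2-SVP in the gas phase. The blind forecast of 27.0 kcal/mol for the barrier in electronic energy above the reactant at its lowest located minimum at ωB97M-V/def2-TZVP//B3LYP-D3(BJ)/def2-SVP in the gas phase came out 16.9 kcal/mol too high.

The minimum at the reactant end of the path is a starting point of its own, and from it the calculation finds a 10.1 kcal/mol barrier in electronic energy above the minimum at the reactant end of the path at ωB97M-V/def2-TZVP//B3LYP-D3(BJ)/def2-SVP in the gas phase.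

Other levels applied to the same structures come next. Keeping the structures of the saddle point and of the minima on both sides as B3LYP-D3(BJ)/def2-SVP gave them, the barrier in electronic energy above the reactant at its lowest located minimum in the gas phase is 11.4 kcal/mol at B3LYP-D3(BJ)/def2-SVP, 10.7 kcal/mol at M06-2X/def2-TZVP, 8.9 kcal/mol at PBE0-D3(BJ)/def2-TZVP, 11.0 kcal/mol at ωB97X-D/def2-TZVP and 10.1 kcal/mol at ωB97M-V/def2-TZVP. Taking each against the geometry's own level, set against B3LYP-D3(BJ)/def2-SVP, M06-2X/def2-TZVP//B3LYP-D3(BJ)/def2-SVP moves the barrier, counted from the reactant at its lowest located minimum, by 0.7 kcal/mol, which counts as about the same, both in electronic energy in the gas phase. Next, set against B3LYP-D3(BJ)/def2-SVP, PBE0-D3(BJ)/def2-TZVP//B3LYP-D3(BJ)/def2-SVP lowers the barrier, counted from the reactant at its lowest located minimum, by 2.5 kcal/mol, both in electronic energy in the gas phase. The third comparison runs the same way: set against B3LYP-D3(BJ)/def2-SVP, ωB97X-D/def2-TZVP//B3LYP-D3(BJ)/def2-SVP moves the barrier, counted from the reactant at its lowest located minimum, by 0.4 kcal/mol, which counts as about the same, both in electronic energy in the gas phase.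

Solvent models come last. Going from the gas phase to a conductor-like polarizable continuum model of acetonitrile at B3LYP-D3(BJ)/def2-SVP, in electronic energy, moves the barrier, counted from the reactant at its lowest located minimum, by 0.1 kcal/mol, which counts as about the same, and going from the gas phase to the SMD (solvation model based on density) continuum model of acetonitrile at B3LYP-D3(BJ)/def2-SVP, in electronic energy, moves the barrier, counted from the reactant at its lowest located minimum, by 0.6 kcal/mol, which counts as about the same. Going from the gas phase to a conductor-like polarizable continuum model of toluene at B3LYP-D3(BJ)/def2-SVP, in electronic energy, moves the barrier, counted from the reactant at its lowest located minimum, by 0.1 kcal/mol, which counts as about the same, and going from the gas phase to the SMD (solvation model based on density) continuum model of toluene at B3LYP-D3(BJ)/def2-SVP, in electronic energy, moves the barrier, counted from the reactant at its lowest located minimum, by 0.3 kcal/mol, which counts as about the same.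

The step closes with a reaction energy in electronic energy between the separate, relaxed molecules of the two sides at ωB97M-V/def2-TZVP//B3LYP-D3(BJ)/def2-SVP in the gas phase that comes to -0.4 kcal/mol. The blind forecast of -4.0 kcal/mol for the reaction energy in electronic energy between the separate, relaxed molecules of the two sides at ωB97M-V/def2-TZVP//B3LYP-D3(BJ)/def2-SVP in the gas phase came out 3.6 kcal/mol too low. The path shows a reaction energy in electronic energy between the minima at the two ends of the path at ωB97M-V/def2-TZVP//B3LYP-D3(BJ)/def2-SVP in the gas phase that comes to -0.4 kcal/mol. The same path shows a reaction energy in electronic energy between the minima at the two ends of the path at B3LYP-D3(BJ)/def2-SVP in the gas phase that comes to 0.8 kcal/mol.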